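The groups at the reacting atoms can be read straight off the drawing: `COC(=O)[CH-:9][S@+:3](C)[CH2:6][C:7](Cl)=[CH2:8]>>COC(=O)[C@@H:9]([CH2:8][C:7](Cl)=[CH2:6])[S:3]C`. The step drawn here, read from left to right, is a [2,3]-sigmatropic rearrangement of an allylic sulfonium or ammonium ylide.

On the left, C9 carries the negative charge, one hydrogen and the methyl ester group, and it is bonded to S3, which carries the positive charge. The molecule has no net charge, with the two opposite charges on neighbouring atoms. S3 also holds a methyl group and C6, a methylene carbon, and the drawing fixes the configuration at sulfur. C6 is bonded to C7, which bears the chlorine, and C7 is double-bonded to C8, the terminal methylene carbon.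

On the right, both charges are gone, and the molecule is an open-chain methyl ester with a thioether sulfur. C9 holds one hydrogen, the ester group, S3 and C8, and the drawing fixes its configuration. S3 has two neighbours, C9 and its methyl group. C8 is a methylene carbon between C9 and the chlorine-bearing C7, and C6 is the terminal methylene carbon.

The new bond is C8-C9, and C6-S3 is lost. C7-C6 rises to a double bond, and C8-C7 drops to a single bond.

Reaction energies are differences between the reactant and the product, each at its lowest located minimum; the energies are electronic, in the gas phase; the geometries come from B3LYP-D3(BJ)/def2-SVP and stay the same at both levels. For this step the calculation gives a reaction energy of -37.7 kcal/mol at B3LYP-D3(BJ)/def2-SVP and of -31.9 kcal/mol at B3LYP-D3(BJ)/def2-TZVP; that is a shift of +5.8 kcal/mol. Over 43 counted steps of this class, the same change of level shifts the reaction energy by +5.6 kcal/mol in the median, by +1.6 kcal/mol to +6.2 kcal/mol in eight of ten; this step, one of those counted, lies inside that span. With a further step of this class in hand, its reaction energy at B3LYP-D3(BJ)/def2-SVP plus 5.6 kcal/mol stands for the one at B3LYP-D3(BJ)/def2-TZVP; 4.0 kcal/mol is the margin, as far as that span reaches from the median; such a margin covers the move from one level to the other and says nothing of the error left at the second. Applied to this step, the rule turns -37.7 kcal/mol into -32.1 kcal/mol (plus 5.6 kcal/mol); the value computed at B3LYP-D3(BJ)/def2-TZVP is -31.9 kcal/mol; the difference, 0.2 kcal/mol, is inside the margin.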